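`CO[c:8]1o[cH:4][cH:6][cH:7]1.CC(=O)OC[CH:2]=[O:3]`

The one position that varies is the group on C2, the carbonyl carbon of the aldehyde, and four groups are tried there: acetoxymethyl, oxazol-2-yl, 1,3-dioxolan-2-yl and difluoromethyl. The reaction as drawn for the acetoxymethyl member is `CO[c:8]1o[cH:4][cH:6][cH:7]1.CC(=O)OC[CH:2]=[O:3]>>CO[C@@:8]12O[C@@H:4]([CH:6]=[CH:7]1)[O:3][C@@H:2]2COC(C)=O`. The other molecule stays the same in all four members: `CO[c:8]1o[cH:4][cH:6][cH:7]1`, a five-membered ring with one oxygen. C8 carries the methoxy group and C4 a hydrogen; these two carbons flank the ring oxygen, and C6 and C7 complete the ring.

Two bonds form, C8-C2 and C4-O3, so the carbon and the oxygen of the aldehyde link C8 to C4. The reacting atoms form a ring of six atoms: C8, C7, C6, C4, O3 and C2. In the drawn product C2-O3 drops to a single bond, C8-C7 and C6-C4 drop to single bonds, and C7-C6 rises to a double bond. All of this is common to the four members, and the labels on the reacting atoms are the same throughout.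

What differs sits directly on C2, one of the atoms that takes up a new bond, and the atom of the group attached there is a carbon each time. Three aldehydes have two heteroatoms on that carbon: `[O:3]=[CH:2]c1ncco1`, where it stands between the nitrogen and the oxygen of the oxazole ring; `[O:3]=[CH:2]C1OCCO1`, where it stands between two ring oxygens; and `[O:3]=[CH:2]C(F)F`, where it carries two fluorines. In `CC(=O)OC[CH:2]=[O:3]` that carbon is a methylene with one oxygen, the one of the acetate ester. There is a second way to sort them: the oxazol-2-yl and 1,3-dioxolan-2-yl groups put a ring on C2, and the other two groups do not.

How high is the barrier for each member, and which other quantity moves along with it? One convention before any energy: the level is ωB97M-V/def2-TZVP//B3LYP-D3(BJ)/def2-SVP in the gas phase, the energies are given in electronic energy and a barrier is counted from the separated molecules, unless something else is named. Each member's transition state is the exo one; the endo paths are not compared here. In rising order of the barrier in electronic energy above the separated molecules at ωB97M-V/def2-TZVP//B3LYP-D3(BJ)/def2-SVP in the gas phase: the difluoromethyl member, 20.1 kcal/mol; the 1,3-dioxolan-2-yl member, 21.6 kcal/mol, and the oxazol-2-yl member, 22.4 kcal/mol, about the same; the acetoxymethyl member, 24.6 kcal/mol. Between those values lies a range of 4.5 kcal/mol between the lowest and the highest value of the barrier in electronic energy above the separated molecules at ωB97M-V/def2-TZVP//B3LYP-D3(BJ)/def2-SVP in the gas phase in the series.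

Now the reaction energies, member by member. The calculation puts down a reaction energy for the difluoromethyl member of -6.7 kcal/mol in electronic energy between the separate, relaxed molecules of the two sides at ωB97M-V/def2-TZVP//B3LYP-D3(BJ)/def2-SVP in the gas phase. Beside it stands a reaction energy for the 1,3-dioxolan-2-yl member of -4.8 kcal/mol in electronic energy between the separate, relaxed molecules of the two sides at ωB97M-V/def2-TZVP//B3LYP-D3(BJ)/def2-SVP in the gas phase. Then comes a reaction energy for the oxazol-2-yl member of -1.6 kcal/mol in electronic energy between the separate, relaxed molecules of the two sides at ωB97M-V/def2-TZVP//B3LYP-D3(BJ)/def2-SVP in the gas phase. The fourth entry is a reaction energy for the acetoxymethyl member of -2.6 kcal/mol in electronic energy between the separate, relaxed molecules of the two sides at ωB97M-V/def2-TZVP//B3LYP-D3(BJ)/def2-SVP in the gas phase. Does the reaction energy go along with the barrier here?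

Among the four members, in every pair that differs in both, the lower barrier in electronic energy above the separated molecules at ωB97M-V/def2-TZVP//B3LYP-D3(BJ)/def2-SVP in the gas phase goes with the lower reaction energy between the separate, relaxed molecules of the two sides; in one further pair the barrier differs though the reaction energy does not.

Then to the geometry at the saddle point, with the two new bonds one at a time. The optimised structures have a C8-C2 distance of 1.95 Å at the transition state of the difluoromethyl member and a C8-C2 distance of 1.90 Å at the transition state of the 1,3-dioxolan-2-yl member. For the other two, the calculation has a C8-C2 distance of 2.02 Å at the transition state of the oxazol-2-yl member and a C8-C2 distance of 1.93 Å at the transition state of the acetoxymethyl member. And the C8-C2 distance at the transition state, does it go along with the barrier?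

Among the four members, in two of the three pairs that differ in both, the lower barrier in electronic energy above the separated molecules at ωB97M-V/def2-TZVP//B3LYP-D3(BJ)/def2-SVP in the gas phase goes with the longer C8-C2 distance at the transition state, in the other one with the shorter: the two do not go one way together; in two further pairs the barrier differs though that distance does not.

Now the other new bond, C4-O3. In rising order of the length of C4-O3 at the transition state: the oxazol-2-yl member, 1.82 Å; the acetoxymethyl member, 1.95 Å, and the difluoromethyl member, 1.95 Å, about the same; the 1,3-dioxolan-2-yl member, 2.01 Å. Does this distance go along with the barrier?

Among the four members, in two of the four pairs that differ in both, the lower barrier in electronic energy above the separated molecules at ωB97M-V/def2-TZVP//B3LYP-D3(BJ)/def2-SVP in the gas phase goes with the shorter C4-O3 distance at the transition state, in the other two with the longer: the two do not go one way together; in one further pair the barrier differs though that distance does not.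

Bond orders come next: the bond orders are of Wiberg's kind, in the IAO basis, at B3LYP-D3(BJ)/def2-SVP. Which new bond has come further at the transition state, member by member? In rising order of the share of its change in bond order that C4-O3 has made at the transition state: the 1,3-dioxolan-2-yl member, 40%, and the difluoromethyl member, 44%, and the acetoxymethyl member, 45%, about the same; the oxazol-2-yl member, 56%. On the C8-C2 side, C8-C2 has made 57% of its change in bond order at the transition state of the difluoromethyl member, and C8-C2 has made 59% of its change in bond order at the transition state of the acetoxymethyl member. On the same bond, C8-C2 has made 60% of its change in bond order at the transition state of the 1,3-dioxolan-2-yl member, and C8-C2 has made 54% of its change in bond order at the transition state of the oxazol-2-yl member. Setting the two bonds of one member side by side, at the transition state of the 1,3-dioxolan-2-yl member, C4-O3 is less advanced than C8-C2. C4-O3 and C8-C2 are about equally far along at the transition state of the oxazol-2-yl member. Along the path, the transition state is central in all four members.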